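Which bonds have to be made and broken, and between which labelled atoms, in the step `COC(=O)[C:7](/[CH:2]=[N:3]/C1CCC1)=[N+:9]=[N-:6]>>COC(=O)[c:7]1[cH:2][n:3](C2CCC2)[n:6][n:9]1`? As drawn, from left to right, this step is a ring closure of an alpha-diazoimine to a 1,2,3-triazole. N3-N6 has to be made: it is the one new bond on the product side, and it joins the imine nitrogen N3 to the terminal diazo nitrogen N6. No bond has to be broken outright, and no atom leaves its partner. What is gone on the product side is the imine double bond, along with the diazo carbon-nitrogen double bond: with the ring written in localised bonds, N3-C2 and C7-N9 drop to single bonds and C2-C7 rises to a double bond. Apart from its cyclobutyl group, the reactant is an open-chain molecule. Its carbon C7 carries the methyl ester and is doubly bonded to N9, which is doubly bonded in turn to N6, with a formal plus charge on N9 and a formal minus charge on N6. C2 carries one hydrogen and links C7 to N3, and N3 carries the cyclobutyl group. The product is a neutral molecule with no formal charges, and its triazole ring has five atoms. That ring runs from C7 through C2, N3, N6 and N9 and closes back at C7. Reaction energies are differences between the reactant and the product, each at its lowest located minimum; electronic energies in the gas phase are used throughout; both levels are run on one set of geometries, from B3LYP-D3(BJ)/def2-SVP. At B3LYP-D3(BJ)/def2-SVP this step's reaction energy is -17.9 kcal/mol; at B3LYP-D3(BJ)/def2-TZVP it is -15.5 kcal/mol: the reaction energy shifts by +2.4 kcal/mol. For this class (92 counted steps), the shift has its median at +2.3 kcal/mol; +1.9 kcal/mol to +2.8 kcal/mol holds eight of ten; among those counted, this step lies inside that span. As to a further step of the class, the reaction energy at B3LYP-D3(BJ)/def2-TZVP is estimated as the one at B3LYP-D3(BJ)/def2-SVP plus 2.3 kcal/mol, with a margin of 0.5 kcal/mol (how far that span reaches from its median); what the margin covers is the shift's spread among the counted steps, not the error of either level. Applied to this step, the rule turns -17.9 kcal/mol into -15.6 kcal/mol (plus 2.3 kcal/mol), where B3LYP-D3(BJ)/def2-TZVP gives -15.5 kcal/mol; the difference, 0.1 kcal/mol, is inside the margin.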